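What can be read off the structure as drawn? The starting ether `CO[C:4]([CH2:3][O:8][CH:1]=[CH2:9])=[CH2:2]` has O8 as a bridge. On one side O8 carries a vinyl group, C1 and C9. On the other side it carries the methylene C3, which is bonded to C4. C4 bears a methoxy group and a double bond to the methylene end C2. C9, C2 and C3 carry nothing but hydrogen atoms.

Which bonds must change? The reaction is `CO[C:4]([CH2:3][O:8][CH:1]=[CH2:9])=[CH2:2]>>CO[C:4](=[CH2:3])[CH2:2][CH2:9][CH:1]=[O:8]`. C9-C2 forms and O8-C3 breaks. C1-O8 rises to a double bond and C3-C4 rises to a double bond. C9-C1 drops to a single bond and C4-C2 drops to a single bond. The six reacting atoms C9, C1, O8, C3, C4 and C2 make up a ring at the transition state, and the product `[CH2:3]=[C:4]([CH2:2][CH2:9][CH:1]=[O:8])OC` is an aldehyde that keeps the methoxy group on C4.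

Where is the fork? Both paths change the same six bonds and reach the same product. They go by the shape of the six-membered ring at the transition state: one is the boat, the other the chair.

What would one expect from the structures alone? The forecaster reasoned that the chair would keep the two three-atom parts staggered. It reasoned that the boat would bring C1 and C4 close and would eclipse the ends, which should cost energy. The forecaster argued that an open chain should be free to avoid the boat. The methoxy group on C4 was expected to help both shapes alike, and the hydrogen-only ends should give the chair no penalty. The chair barrier should then lie below the boat barrier by the gap common for such open-chain cases.

How does the boat transition state look? One convention is needed here: bond orders are Wiberg bond orders in the IAO basis and charges are IAO charges, at B3LYP-D3(BJ)/def2-SVP. The geometry shows 2.44 Å for C9-C2 and 1.93 Å for O8-C3 at the boat transition state, and at the boat transition state, C9-C2 is less advanced than O8-C3.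

How does the chair transition state look? Its geometry shows 2.40 Å for C9-C2 and 1.91 Å for O8-C3 at the chair transition state, and here too O8-C3 is further along than C9-C2 at the chair transition state. As for the place along the path, the transition state is central in both paths.

How high are the barriers? For the energies, barriers are counted from the reactant at its lowest located minimum; unless something else is named they are given in electronic energy, in the gas phase, at M06-2X/def2-TZVP//B3LYP-D3(BJ)/def2-SVP. On the order of the two paths, the forecast that the chair path would have the lower barrier holds: the barrier on the chair path, 38.5 kcal/mol, is lower than that on the boat path, 41.5 kcal/mol. At this level of theory the barrier of the boat path lies 3.0 kcal/mol above that of the chair path, and the chair path is favoured over the boat path, of the paths computed. On the size of the difference, the forecast of 5.0 kcal/mol for the gap by which the chair path would lie below the other came out 2.0 kcal/mol too large, which counts as a hit.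

Does the energy of reaction tell the paths apart? The calculation gives that the reaction energy between the separate, relaxed molecules of the two sides at M06-2X/def2-TZVP on the chair path, -16.5 kcal/mol, and that on the boat path, -16.5 kcal/mol, are about the same.

What do the two transition states share? At this level the two paths are about the same in the O8-C3 distance, the charge on C9, the charge on O8, the charge on C3 and the charge on C2, all at the transition state.

Which distance comes with the chair barrier in this pair?

In this pair the lower barrier at M06-2X/def2-TZVP goes with the shorter C9-C2 distance at the transition state.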